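What barriers do the four rival additions of this dipole to this alkene show, and how do their transition states compare?

The dipole is `CC/[CH:1]=[N+:6](/C)[O-:8]`. C1 carries an ethyl group and one hydrogen and is double-bonded to N6, N6 carries a methyl group and the formal positive charge, and O8 on N6 has the formal negative charge. The alkene is `FC(F)(F)[CH:2]=[CH2:5]`. C2 carries the trifluoromethyl group, and C5 is a methylene end. C1 and O8 are the two ends of the dipole, and C2 and C5 are the two ends of the double bond. Each end of the one must bond to an end of the other, and a five-membered ring closes through C1, N6, O8 and the two alkene carbons.

Two connections are possible. In one, C1-C2 and O8-C5 form, as in `CC/[CH:1]=[N+:6](/C)[O-:8].FC(F)(F)[CH:2]=[CH2:5]>>CC[C@H:1]1[N:6](C)[O:8][CH2:5][C@H:2]1C(F)(F)F`, and the substituted carbon ends up at carbon. In the other, C1-C5 and O8-C2 form, as in `CC/[CH:1]=[N+:6](/C)[O-:8].FC(F)(F)[CH:2]=[CH2:5]>>CC[C@@H:1]1[N:6](C)[O:8][C@H:2](C(F)(F)F)[CH2:5]1`, and the substituted carbon ends up at oxygen. Each connection comes as an exo and as an endo path, which makes four paths. With the substituted carbon at carbon, the exo path ends in `CC[C@@H]1[C@H](C(F)(F)F)CON1C` and the endo path in `CC[C@@H]1[C@@H](C(F)(F)F)CON1C`. With the substituted carbon at oxygen, the exo path ends in `CC[C@H]1C[C@@H](C(F)(F)F)ON1C` and the endo path in `CC[C@H]1C[C@H](C(F)(F)F)ON1C`.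

The forecaster reasoned that O8 would be the nucleophilic end of the dipole. The forecaster thought that C1 would be the hindered end because of its ethyl group. The forecaster reasoned that joining C2 to C1 would force two substituted carbons to bond to each other. The forecaster expected that both paths with the substituted carbon at oxygen would lie below both paths with the substituted carbon at carbon. The forecaster assumed that the trifluoromethyl group would offer no pi system in the endo orientation. The forecaster expected that the exo path would lie below the endo path in each pair. The forecaster judged that the barriers would rise from exo at oxygen through endo at oxygen and exo at carbon to endo at carbon.

Unless something else is named, barriers are counted from the separated molecules and given in electronic energy, in the gas phase, at ωB97M-V/def2-TZVP//B3LYP-D3(BJ)/def2-SVP. The blind forecast that the barriers would rise in the order the exo substituted carbon at oxygen path, the endo substituted carbon at oxygen path, the exo substituted carbon at carbon path and the endo substituted carbon at carbon path does not hold: in rising order of the barrier in electronic energy above the separated molecules at ωB97M-V/def2-TZVP//B3LYP-D3(BJ)/def2-SVP in the gas phase: the endo substituted carbon at carbon path, 10.1 kcal/mol; the exo substituted carbon at oxygen path, 11.7 kcal/mol, and the endo substituted carbon at oxygen path, 12.1 kcal/mol, and the exo substituted carbon at carbon path, 12.3 kcal/mol, about the same.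

For the transition states, the bond orders are of Wiberg's kind, in the IAO basis and the charges are IAO charges, at B3LYP-D3(BJ)/def2-SVP. In all four the reacting atoms form a ring of five atoms, and the transition state is early in all four paths.

Take the exo shape with C2 joined to C1. There C1-C2 has covered 37% of the way to its product bond order at the transition state of the exo substituted carbon at carbon path, and O8-C5 has covered 41% of the way to its product bond order. O8-C5 and C1-C2 are about equally far along at the transition state of the exo substituted carbon at carbon path. In the endo shape of that connection, C1-C2 has covered 37% of the way to its product bond order at the transition state of the endo substituted carbon at carbon path, and O8-C5 has covered 41% of the way to its product bond order. At the transition state of the endo substituted carbon at carbon path, O8-C5 and C1-C2 are about equally far along.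

The exo shape with C2 joined to O8 comes next. Here C1-C5 has covered 41% of the way to its product bond order at the transition state of the exo substituted carbon at oxygen path, and O8-C2 has covered 33% of the way to its product bond order. In the endo shape of that connection, C1-C5 has covered 42% of the way to its product bond order at the transition state of the endo substituted carbon at oxygen path, and O8-C2 has covered 33% of the way to its product bond order.

Two of the paths can now be set side by side. The endo substituted carbon at carbon path is favoured over the exo substituted carbon at oxygen path, of the paths computed. For the size of that gap, the barrier in electronic energy above the separated molecules at ωB97M-V/def2-TZVP//B3LYP-D3(BJ)/def2-SVP in the gas phase of the exo substituted carbon at oxygen path lies 1.6 kcal/mol above that of the endo substituted carbon at carbon path. Beside the other endo path, the barrier in electronic energy above the separated molecules at ωB97M-V/def2-TZVP//B3LYP-D3(BJ)/def2-SVP in the gas phase of the endo substituted carbon at carbon path lies 2.0 kcal/mol below that of the endo substituted carbon at oxygen path. Beside the other exo path, the barrier in electronic energy above the separated molecules at ωB97M-V/def2-TZVP//B3LYP-D3(BJ)/def2-SVP in the gas phase of the exo substituted carbon at carbon path lies 2.2 kcal/mol above that of the endo substituted carbon at carbon path. The four barriers cover a range of 2.2 kcal/mol between the lowest and the highest value of the barrier in electronic energy above the separated molecules at ωB97M-V/def2-TZVP//B3LYP-D3(BJ)/def2-SVP in the gas phase in the series.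

The alkene carbons carry charge at these saddle points as well, and the calculation finds C2 with a charge of -0.26 e at the transition state of the endo substituted carbon at carbon path and C5 with a charge of -0.20 e. The exo shape of that connection has C2 with a charge of -0.27 e at the transition state of the exo substituted carbon at carbon path and C5 with a charge of -0.20 e. The other connection has C5 with a charge of -0.31 e at the transition state of the exo substituted carbon at oxygen path and C2 with a charge of -0.15 e. Its endo shape has C5 with a charge of -0.31 e at the transition state of the endo substituted carbon at oxygen path and C2 with a charge of -0.15 e.

Now the reaction energies. In rising order of the reaction energy in electronic energy between the separate, relaxed molecules of the two sides at ωB97M-V/def2-TZVP//B3LYP-D3(BJ)/def2-SVP in the gas phase: the endo substituted carbon at carbon path, -34.9 kcal/mol, and the endo substituted carbon at oxygen path, -34.4 kcal/mol, and the exo substituted carbon at oxygen path, -34.3 kcal/mol, about the same; the exo substituted carbon at carbon path, -32.5 kcal/mol.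

One more set of barriers closes the comparison. The calculation has a 4.3 kcal/mol barrier in electronic energy above the separated molecules at B3LYP-D3(BJ)/def2-SVP in the gas phase on the endo substituted carbon at carbon path and a 5.7 kcal/mol barrier in electronic energy above the separated molecules at B3LYP-D3(BJ)/def2-SVP in the gas phase on the exo substituted carbon at oxygen path. Beside them stand a 5.7 kcal/mol barrier in electronic energy above the separated molecules at B3LYP-D3(BJ)/def2-SVP in the gas phase on the endo substituted carbon at oxygen path and a 6.6 kcal/mol barrier in electronic energy above the separated molecules at B3LYP-D3(BJ)/def2-SVP in the gas phase on the exo substituted carbon at carbon path.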